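Four bonds have to change in `COc1cc[c:3](-[c:9]2[n:8][o:5][c:7](=O)[o:6]2)o1>>COc1cc[c:3]([N:8]=[C:9]=[O:6])o1.O=[C:7]=[O:5]`: C3-N8 forms, and C3-C9, N8-O5 and C7-O6 break. The step drawn here, read from left to right, is a loss of carbon dioxide from a dioxazolone to an isocyanate (the Lossen type). Start with what is on the drawing. The starting material, `COc1cc[c:3](-[c:9]2[n:8][o:5][c:7](=O)[o:6]2)o1`, has a furan ring bearing a methoxy group, and that ring is tied by one single bond to a five-membered ring of two carbons, two oxygens and one nitrogen. Going round that second ring, the atoms run C9, N8, O5, C7, O6 and back to C9. C3 is the furan carbon that holds C9. C7 also carries a carbonyl oxygen, and C7 leaves with that oxygen and O5 as `O=C=O`. What stays on the furan ring is `COc1cc[c:3]([N:8]=[C:9]=[O:6])o1`, where C3 now holds N8, and N8, C9 and O6 make a chain. So C3 trades its bond to C9 for a bond to N8, while N8 and C9 stay joined. Reading the drawing this way tells me which atoms end up where. The height of the climb and the timing of the bond changes stay open, and those come from the calculation.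

For the energies, unless something else is named, an energy here is an electronic energy at B3LYP-D3(BJ)/def2-SVP in the gas phase, and a barrier is counted from the minimum at the reactant end of the path. For the bonds, by bond order is meant the Wiberg bond order in the IAO basis. How high does the path go? The climb comes out as a barrier in electronic energy above the minimum at the reactant end of the path at B3LYP-D3(BJ)/def2-SVP in the gas phase that comes to 37.1 kcal/mol. Right beside it stands a barrier in electronic energy above the minimum at the reactant end of the path at ωB97M-V/def2-TZVP//B3LYP-D3(BJ)/def2-SVP in the gas phase that comes to 41.2 kcal/mol. Where does the transition state lie? The transition state comes at 27% of the stretch of the path in which the bonds change, and judged by how far the bond changes have come, the transition state is central. Now watch C3, N8, O5 and C7: at 27% of the stretch of the path in which the bonds change the electronic energy at B3LYP-D3(BJ)/def2-SVP in the gas phase is 37.1 kcal/mol above the minimum at the reactant end of the path, with C3-N8 at 2.06 Å (bond order 0.26), C3-C9 at 1.48 Å (0.92), N8-O5 at 1.97 Å (0.34), C7-O6 at 1.86 Å (0.37).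

Which of the two ring bonds, N8-O5 or C7-O6, has come further at the transition state? N8-O5 and C7-O6 are about equally far along at the transition state. And how do they stand against C3-N8? At the transition state, C3-N8 is less advanced than N8-O5, and C7-O6 is further along than C3-N8 at the transition state. Do C3-N8, C3-C9 and N8-O5 change together or one after the other? Along the path N8-O5 changes before C3-N8, and along the path C3-C9 lags behind C3-N8. For the ring bonds, along the path N8-O5 and C7-O6 change together. Along the path the bonds change in one stage. Where does each bond reach the middle of its change? N8-O5 reaches half of its change at 21% of the stretch of the path in which the bonds change, and C7-O6 reaches half of its change at 21% of that stretch. At C3, C3-N8 reaches half of its change at 44% of that stretch, and C3-C9 reaches half of its change at 68% of that stretch.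

Back to C3 and its two neighbours, N8 and C9: at 98% of the stretch of the path in which the bonds change the electronic energy at B3LYP-D3(BJ)/def2-SVP in the gas phase is 19.3 kcal/mol below the minimum at the reactant end of the path, with C3-N8 at 1.42 Å (bond order 0.96), C3-C9 at 2.02 Å (0.10), N8-O5 at 2.78 Å (0.00), C7-O6 at 2.60 Å (0.01). The point at 98% of that stretch is not the path's end: its energy stands 25.6 kcal/mol above the minimum at the product end of the path. The step has a reaction energy of -44.9 kcal/mol in electronic energy between the minima at the two ends of the path at B3LYP-D3(BJ)/def2-SVP in the gas phase.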